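Start with what sits on the reacting atoms in `C[c:8]1nc[cH:9][n:3][n:2]1.COc1cccc([C:6]#[CH:1])c1>>COc1cccc(-[c:6]2[cH:9]cn[c:8](C)[cH:1]2)c1.[N:3]#[N:2]`. On the left stands a six-membered triazine ring with a methyl group on C8 and a hydrogen on C9, two carbons that face each other across the ring. What are their neighbours? C8 lies between N2 and the unlabelled ring nitrogen, and C9 lies between N3 and an unlabelled ring carbon that bears a hydrogen, while N2 and N3 are bonded to each other. The partner is a terminal alkyne: C1 bears a hydrogen, and C6 bears a benzene ring with a methoxy group in the meta position.

The step drawn here, read from left to right, is a Diels-Alder reaction of a triazine or pyridazine with an alkyne in which dinitrogen leaves in the same kinetic step. From the saddle point the path followed at this level leads down to the aromatic ring and dinitrogen and passes the bicyclic adduct's geometry without stopping at a minimum.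

Which bonds change, then? C8-C1 forms, joining the hydrogen-bearing C1 to the methyl-bearing C8, and C9-C6 forms, joining the aryl-bearing C6 to the hydrogen-bearing C9. On the triazine side, C8-N2 breaks and N3-C9 breaks. What becomes of N2 and N3? They go off as a molecule of dinitrogen, the second product. And what is new in the other product? A pyridine ring, in which C8 now bears the methyl group and stands next to the ring nitrogen, C6 bears the methoxyphenyl group, and C1 and C9 each bear a hydrogen.

The geometries come from B3LYP-D3(BJ)/def2-SVP; the barriers, electronic energies in the gas phase, count from the separated molecules. +3.0 kcal/mol: by so much this step's barrier moves from B3LYP-D3(BJ)/def2-SVP, 19.6 kcal/mol, to B3LYP-D3(BJ)/def2-TZVP, 22.6 kcal/mol. Its class, 296 steps computed alike, has a median of +3.5 kcal/mol for that change, with eight of ten from +2.7 kcal/mol to +5.0 kcal/mol: this step lies inside that span. The barrier at B3LYP-D3(BJ)/def2-SVP with the class's median added came within 1.5 kcal/mol of the barrier at B3LYP-D3(BJ)/def2-TZVP in eight of ten or more of these steps: allow for as much on a next step of the class. Left as it stands, this step's 19.6 kcal/mol at B3LYP-D3(BJ)/def2-SVP lies 3.0 kcal/mol from its barrier at B3LYP-D3(BJ)/def2-TZVP; adding the median gives 23.1 kcal/mol and leaves 0.5 kcal/mol: within the allowance. This step is not among the 296 steps counted.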